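`[Rh+2:5]<-1<-2<-3<-4(<-[n:2]5c6nc(ccc6c(cc5-c5[cH:3]sc6ccccc65)O)C)(<-[cH]5[cH]4[cH]1[cH]2[cH-]53)[O:1]C(=[O:4])C(C)(C)C`

We begin with what stays put on both sides of the step: N2 of the naphthyridine stays on Rh5, O1 stays on Rh5, the hydroxy and methyl groups keep their places on the naphthyridine, and the tert-butyl group stays on the carboxylate carbon. Here is the step on the board: `[Rh+2:5]<-1<-2<-3<-4(<-[n:2]5c6nc(ccc6c(cc5-c5[cH:3]sc6ccccc65)O)C)(<-[cH]5[cH]4[cH]1[cH]2[cH-]53)[O:1]C(=[O:4])C(C)(C)C>>[Rh+2:5]<-1<-2<-3<-4<-5(<-[cH]6[cH]2[cH]5[cH]4[cH-]63)(<-[O:1]=C([OH:4])C(C)(C)C)[c:3]2c(c3c(s2)cccc3)-c2[n:2]1c1c(c(c2)O)ccc(n1)C`.

The drawing shows a metalation of an aromatic carbon by rhodium, with the proton passed to a bound carboxylate. The benzothiophene hangs on the naphthyridine carbon next to N2, and C3 is its thiophene carbon beside sulfur, carrying H3 at the start. The origin of the energies and coordinates is OrbMol v2, a neural network potential. Now we read the changes off the drawing. By the drawing, Rh5-C3 and H3-O4 form, and C3-H3 breaks. With those changes a new chelate ring appears, running from Rh5 through N2 and the bond joining the naphthyridine to the benzothiophene, and on to C3. The ligands on Rh5 at the start include cyclopentadienyl and pivalate. O4 starts as the carbonyl oxygen of the carboxylate, pointing away from the metal, and it ends as the hydroxyl oxygen carrying the former H3, while O1 ends as a carbonyl oxygen lending electrons to Rh5.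

The drawing leaves some matters open, and we ask them aloud. Does C3 reach the metal before the step begins? The drawing omits it, but at the start C3 is in contact with Rh5. The carboxylate holds Rh5 through O1 alone here, so does any earlier opening enter our count? Opening the carboxylate chelate comes before this step and is not in the barrier. And what total charge do we carry, and with what partner? The whole carries one positive charge overall, with no counterion.

Now we follow the shape along the path, starting at the metal. Rh5-C3 stands at 2.21 Å at the saddle, against 2.50 Å in the first minimum and 2.00 Å in the second minimum. Then we turn to the travelling hydrogen. C3-H3 moves from 1.08 Å in the first minimum to 1.26 Å at the saddle. H3-O4 is 1.37 Å at the saddle and 0.98 Å in the second minimum. The angle C3-H3-O4 is 169° in the transition structure. We put the remaining contacts on the board beside these. Rh5-O1 reads 2.06 Å in the transition structure, against 2.04 Å in the first minimum and 2.14 Å in the second minimum. At the saddle point the angle N2-Rh5-C3 is 77°, in the second minimum 77°, and at the transition state the angle O1-Rh5-C3 comes to 97°.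

We move to the energy column. OrbMol v2 imitates ωB97M-V/def2-TZVPD, and a small network trained at that level on like steps corrected the electronic energies. On that footing we sketch the profile. Gas-phase electronic energy is meant, counted from the starting form. The forward path asks for a climb of 7.2 kcal/mol to the saddle point. The barrier comes from one initial conformer. Counted from the start, the final form is 13.1 kcal/mol lower. The second minimum then faces a barrier that comes to 20.3 kcal/mol for the way back. Electronic energies contain no zero-point energy, and a hydrogen moves in this step.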